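Every bond stays in place across this step, and start and end carry one and the same drawing: `[CH2:3]1[C@@H]2[C@H]([CH2:2][N:1]1[C:7](=[O:4])[c:6]1[cH:5]c3cccnc3[nH]1)CN(C2)C`. The saturated core consists of two five-membered rings fused along a shared carbon-carbon bond. One of these rings holds a nitrogen with a methyl group, and the other holds N1, which is bonded to the methylene carbons C2 and C3. N1 also carries the carbonyl carbon C7, which bears O4 and C6. C6 belongs to the pyrrole ring of a fused aromatic bicycle, in which a pyridine ring shares an edge with the pyrrole ring; C5 is the ring carbon beside C6, and the pyrrole nitrogen stands on the other side of C6. The motion is a turn around the bond from carbon to nitrogen in a tertiary amide. Around this axis, C2 and C3 exchange their places relative to O4, and the aromatic bicycle stands on C7 as the neighbouring group. A neural network potential named OrbMol v2 yielded both geometries and energies. The drawing leaves several questions open. Which methylene carbon stands beside O4 at each end? How far do the torsions about C7-N1 travel? Does C7-N1 stretch on the way, and does N1 stay flat or become pyramidal? What happens to C7-O4 and C7-C6? Does the aromatic bicycle stay still while the amide turns? How high does the barrier lie, and does either end lie lower? The potential imitates ωB97M-V with def2-TZVPD. The answers begin with the two ends of the path. In the first minimum C3 stands on the side of O4, and in the second minimum C2 does. The torsion O4-C7-N1-C3 is about 25° in the first minimum, 67° at the saddle point and about 170° in the second minimum. The torsion O4-C7-N1-C2 runs from about -170° in the first minimum to -67° in the transition state and to about -25° in the second minimum. At the saddle point both groups on N1 lean toward O4, one on each face of the carbonyl plane. At the transition state C7-N1 reads 1.42 Å; it is 1.36 Å in the first minimum and 1.36 Å in the second minimum. At the transition state the total of the bond angles around N1 comes to about 345°; it is 359° in the first minimum and 359° in the second minimum. C7-O4 runs from 1.22 Å through 1.21 Å at the transition state to 1.22 Å. C7-C6 comes to 1.47 Å in the transition structure, against 1.49 Å in the first minimum and 1.49 Å in the second minimum. The group joined through C7-C6 turns as well: the departure from flat about C7-C6 runs from about 45° in the first minimum to about 0° in the transition structure and to about 45° in the second minimum. The energies complete the walk along this path. The measure is gas-phase electronic energy, from the starting minimum, if nothing else is said. The rotation crosses a barrier of 10.7 kcal/mol in electronic energy. One initial conformer stands behind the barrier. Thermal terms place the crossing at 10.1 kcal/mol as the free energy of activation at 298 K (low modes treated after Grimme). End minus start is 0.0 kcal/mol in electronic energy, too little to call one the lower, and in free energy at 298 K the end lies at 0.0 kcal/mol against the start. The path described here runs through the one saddle point located. Just one of the two paths over the top was calculated.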